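Which bonds have to be made, and which broken, in `C[C:4](C)=[S+:8][O-:9].O=[N+]([O-])c1ccc([C:5]#[CH:7])cc1>>C[C:4]1(C)[S:8][O:9][CH:7]=[C:5]1c1ccc([N+](=O)[O-])cc1`? Two bonds form, C4-C5 and O9-C7, and the drawing marks none as breaking outright. C4-S8 drops to a single bond. C5-C7 is drawn triple on the left and double on the right. In the product, C4, S8, O9, C7 and C5 make up a five-membered ring, with two methyl groups on C4 and the nitrophenyl group on C5. The step drawn here, read from left to right, is a 1,3-dipolar cycloaddition of a sulfine (a thiocarbonyl oxide) to an alkyne.

At the saddle point the reacting atoms form a ring of five atoms. That saddle point and the minima on both sides were optimised at B3LYP-D3(BJ)/def2-SVP, and every other level named here is a single point on those geometries. Two things have to be known. How high does the saddle point stand, and is that height a property of the structure alone, or of the level too?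

Energies are given in electronic energy at B3LYP-D3(BJ)/def2-SVP in the gas phase, unless something else is named, and a barrier is counted from the separated molecules. The height at the geometry's own level has to come first, and the calculation gives a 10.1 kcal/mol barrier in electronic energy above the separated molecules at B3LYP-D3(BJ)/def2-SVP in the gas phase. Now the single points, beginning with the basis set of the geometry. One of them has a 20.1 kcal/mol barrier in electronic energy above the separated molecules at B3LYP/def2-SVP//B3LYP-D3(BJ)/def2-SVP in the gas phase. Another on that basis set has a 15.7 kcal/mol barrier in electronic energy above the separated molecules at ωB97X-D/def2-SVP//B3LYP-D3(BJ)/def2-SVP in the gas phase. Two further basis sets remain to be asked about. The first of them brings an 18.8 kcal/mol barrier in electronic energy above the separated molecules at ωB97X-D/6-311+G(d,p)//B3LYP-D3(BJ)/def2-SVP in the gas phase. The second brings a 24.8 kcal/mol barrier in electronic energy above the separated molecules at ωB97X-D/def2-TZVP//B3LYP-D3(BJ)/def2-SVP in the gas phase.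

What of the product side of the step? The geometry's own level has a reaction energy in electronic energy between the separate, relaxed molecules of the two sides at B3LYP-D3(BJ)/def2-SVP in the gas phase that comes to -57.6 kcal/mol. The first single point has a reaction energy in electronic energy between the separate, relaxed molecules of the two sides at B3LYP/def2-SVP//B3LYP-D3(BJ)/def2-SVP in the gas phase that comes to -48.2 kcal/mol. The next has a reaction energy in electronic energy between the separate, relaxed molecules of the two sides at ωB97X-D/def2-SVP//B3LYP-D3(BJ)/def2-SVP in the gas phase that comes to -61.9 kcal/mol. Then comes a reaction energy in electronic energy between the separate, relaxed molecules of the two sides at ωB97X-D/6-311+G(d,p)//B3LYP-D3(BJ)/def2-SVP in the gas phase that comes to -53.5 kcal/mol. The series closes with a reaction energy in electronic energy between the separate, relaxed molecules of the two sides at ωB97X-D/def2-TZVP//B3LYP-D3(BJ)/def2-SVP in the gas phase that comes to -43.7 kcal/mol.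

How large is each gap in the barrier, measured from the geometry's own level? The dispersion term has a figure of its own: at B3LYP-D3(BJ)/def2-SVP, in electronic energy, the D3(BJ) dispersion term lowers the barrier, counted from the separated molecules, by 10.0 kcal/mol. On the basis set of the geometry, set against B3LYP-D3(BJ)/def2-SVP, ωB97X-D/def2-SVP//B3LYP-D3(BJ)/def2-SVP raises the barrier, counted from the separated molecules, by 5.6 kcal/mol, both in electronic energy in the gas phase. With the next basis set, set against B3LYP-D3(BJ)/def2-SVP, ωB97X-D/6-311+G(d,p)//B3LYP-D3(BJ)/def2-SVP raises the barrier, counted from the separated molecules, by 8.6 kcal/mol, both in electronic energy in the gas phase. And with the last, set against B3LYP-D3(BJ)/def2-SVP, ωB97X-D/def2-TZVP//B3LYP-D3(BJ)/def2-SVP raises the barrier, counted from the separated molecules, by 14.6 kcal/mol, both in electronic energy in the gas phase.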